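Let me set the step down: `CO[C:3]1=[CH:5][CH2:8][CH2:1][CH:10]=[C:7]1C.[CH2:4]=[CH2:6]>>CO[c:3]1[cH:5][cH:8][cH:1][cH:10][c:7]1C.[CH3:4][CH3:6]`.

The bonds to make are H8-C4 and H1-C6. The bonds to break are H8-C8 and C1-H1. So one hydrogen leaves C8 and one leaves C1, and these two carbons are bonded to each other in the six-membered ring of `CO[C:3]1=[CH:5][CH2:8][CH2:1][CH:10]=[C:7]1C`. C4 and C6 are the two carbons of `[CH2:4]=[CH2:6]`, and each takes one hydrogen. C4-C6 drops to a single bond. C8-C1, C8-C5 and C1-C10 each gain double-bond character. The methoxy group stays on C3, the methyl group stays on C7, and the ring keeps its six carbons.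

The step drawn here, read from left to right, is a transfer of two hydrogens from a dihydroarene to an alkene, drawn as one step.

That settles the bonds. Now I want the height. The saddle point and the minima on both sides were optimised at B3LYP-D3(BJ)/def2-SVP. Every other level is a single point on those geometries. Two questions are open. How high is the barrier at the geometry's own level? How far does the number differ when I change the level and keep the structures?

The setting, unless another is named: electronic energy, B3LYP-D3(BJ)/def2-SVP, the gas phase, with a barrier measured from the separated molecules.

The calculation arrives at a 24.0 kcal/mol barrier at B3LYP-D3(BJ)/def2-SVP in the gas phase, in electronic energy, above the separated molecules. For the reaction energy it has a -42.3 kcal/mol reaction energy at B3LYP-D3(BJ)/def2-SVP in the gas phase, in electronic energy, between the separate, relaxed molecules of the two sides. That is my reference.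

I start with the level that differs from the geometry's own in its basis set alone. This single point yields a 28.1 kcal/mol barrier at B3LYP-D3(BJ)/def2-TZVP//B3LYP-D3(BJ)/def2-SVP in the gas phase, in electronic energy, above the separated molecules. The reaction energy here is a -41.1 kcal/mol reaction energy at B3LYP-D3(BJ)/def2-TZVP//B3LYP-D3(BJ)/def2-SVP in the gas phase, in electronic energy, between the separate, relaxed molecules of the two sides. In electronic energy in the gas phase, the change from B3LYP-D3(BJ)/def2-SVP to B3LYP-D3(BJ)/def2-TZVP//B3LYP-D3(BJ)/def2-SVP raises the barrier, counted from the separated molecules, by 4.1 kcal/mol.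

Next I take a further single point. The calculation has a 30.8 kcal/mol barrier at B3LYP/6-31G(d)//B3LYP-D3(BJ)/def2-SVP in the gas phase, in electronic energy, above the separated molecules. Its reaction energy is a -43.7 kcal/mol reaction energy at B3LYP/6-31G(d)//B3LYP-D3(BJ)/def2-SVP in the gas phase, in electronic energy, between the separate, relaxed molecules of the two sides. In electronic energy in the gas phase, the change from B3LYP-D3(BJ)/def2-SVP to B3LYP/6-31G(d)//B3LYP-D3(BJ)/def2-SVP raises the barrier, counted from the separated molecules, by 6.8 kcal/mol.

Now I change the name of the method and go through its two basis sets, one after the other. The first single point gives a 31.8 kcal/mol barrier at ωB97X-D/6-311+G(d,p)//B3LYP-D3(BJ)/def2-SVP in the gas phase, in electronic energy, above the separated molecules. Beside it stands a -39.5 kcal/mol reaction energy at ωB97X-D/6-311+G(d,p)//B3LYP-D3(BJ)/def2-SVP in the gas phase, in electronic energy, between the separate, relaxed molecules of the two sides. In electronic energy in the gas phase, the change from B3LYP-D3(BJ)/def2-SVP to ωB97X-D/6-311+G(d,p)//B3LYP-D3(BJ)/def2-SVP raises the barrier, counted from the separated molecules, by 7.8 kcal/mol.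

The second basis set brings a 32.2 kcal/mol barrier at ωB97X-D/def2-TZVP//B3LYP-D3(BJ)/def2-SVP in the gas phase, in electronic energy, above the separated molecules. With it comes a -40.0 kcal/mol reaction energy at ωB97X-D/def2-TZVP//B3LYP-D3(BJ)/def2-SVP in the gas phase, in electronic energy, between the separate, relaxed molecules of the two sides. In electronic energy in the gas phase, the change from B3LYP-D3(BJ)/def2-SVP to ωB97X-D/def2-TZVP//B3LYP-D3(BJ)/def2-SVP raises the barrier, counted from the separated molecules, by 8.2 kcal/mol.

One level remains. The calculation gives a 35.3 kcal/mol barrier at ωB97M-V/def2-TZVP//B3LYP-D3(BJ)/def2-SVP in the gas phase, in electronic energy, above the separated molecules. For the whole step there is a -38.6 kcal/mol reaction energy at ωB97M-V/def2-TZVP//B3LYP-D3(BJ)/def2-SVP in the gas phase, in electronic energy, between the separate, relaxed molecules of the two sides. In electronic energy in the gas phase, the change from B3LYP-D3(BJ)/def2-SVP to ωB97M-V/def2-TZVP//B3LYP-D3(BJ)/def2-SVP raises the barrier, counted from the separated molecules, by 11.3 kcal/mol.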